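In `Cl[C:5]([CH:6]=[C:9]=[O:3])=[O:7].CCO[C:8]#[CH:4]>>CCO[c:8]1[o:7][c:5](Cl)[cH:6][c:9](=[O:3])[cH:4]1` two bonds have to be made, O7-C8 and C9-C4, and none has to be broken. O7 is the carbonyl oxygen on C5. C8 is the alkyne carbon that carries the ethoxy group, and C4 is the terminal carbon of the same triple bond, the one with the hydrogen. C9 is the central carbon of the cumulated unit, double-bonded to C6 on one side and to O3 on the other. The remaining changes are changes of bond order: C5-C6 rises to a double bond, O7-C5 and C6-C9 each drop to a single bond, and C8-C4, a triple bond in the reactant, drops to a double bond.

What do these changes close? The product `CCO[c:8]1[cH:4][c:9](=[O:3])[cH:6][c:5](Cl)[o:7]1` holds a ring of six atoms. Going round it, one meets O7, C8, C4, C9, C6 and C5, and O3 stays outside the ring as a carbonyl oxygen on C9. The ethoxy group stays on C8. One reactant brings four of the ring atoms, O7, C5, C6 and C9. The other, `[CH:4]#[C:8]OCC`, brings the remaining two, C8 and C4.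

What differs from member to member? All four members share that partner and the same chain of reacting atoms; the position that varies is the group on C5. The chloro member starts from `[O:3]=[C:9]=[CH:6][C:5](=[O:7])Cl`, the phenyl member from `[O:3]=[C:9]=[CH:6][C:5](=[O:7])c1ccccc1`, the isopropoxy member from `CC(C)O[C:5](=[O:7])[CH:6]=[C:9]=[O:3]` and the methyl member from `C[C:5](=[O:7])[CH:6]=[C:9]=[O:3]`. C5 is the neighbour of O7, and C6 lies between C5 and C9. The group takes part in neither new bond and stays on C5 in the product, on the ring carbon next to O7.

Which members belong together as drawn? The phenyl and methyl members join C5 through a carbon atom, the isopropoxy member through an oxygen atom, and the chloro member through a chlorine atom. That makes three kinds of atom on C5 among the four members.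

How high is the barrier for each member? For the energies that come now, energies are given in electronic energy at ωB97M-V/def2-TZVP//B3LYP-D3(BJ)/def2-SVP in the gas phase, unless something else is named, and a barrier is counted from the separated molecules. Set side by side in the calculation, the barrier in electronic energy above the separated molecules at ωB97M-V/def2-TZVP//B3LYP-D3(BJ)/def2-SVP in the gas phase for the phenyl member, 8.8 kcal/mol, is higher than that for the chloro member, 6.8 kcal/mol. For the remaining pair, the computed values show that the barrier in electronic energy above the separated molecules at ωB97M-V/def2-TZVP//B3LYP-D3(BJ)/def2-SVP in the gas phase for the isopropoxy member, 9.9 kcal/mol, and that for the methyl member, 9.3 kcal/mol, are about the same. Across the four members these barriers cover a range of 3.1 kcal/mol between the lowest and the highest value of the barrier in electronic energy above the separated molecules at ωB97M-V/def2-TZVP//B3LYP-D3(BJ)/def2-SVP in the gas phase in the series.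

Which other quantity changes from member to member along with the barrier? The candidates can be taken one at a time, beginning with the energy of the whole reaction. In rising order of the reaction energy in electronic energy between the separate, relaxed molecules of the two sides at ωB97M-V/def2-TZVP//B3LYP-D3(BJ)/def2-SVP in the gas phase: the methyl member, -70.3 kcal/mol; the phenyl member, -68.5 kcal/mol; the chloro member, -59.4 kcal/mol; the isopropoxy member, -54.4 kcal/mol. Does the reaction energy go along with the barrier here?

Among the four members, in two of the four pairs that differ in both, the lower barrier in electronic energy above the separated molecules at ωB97M-V/def2-TZVP//B3LYP-D3(BJ)/def2-SVP in the gas phase goes with the lower reaction energy between the separate, relaxed molecules of the two sides, in the other two with the higher: the two do not go one way together.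

Now the transition state itself. The bond orders are of Wiberg's kind, in the IAO basis, at B3LYP-D3(BJ)/def2-SVP. Where on the path does it stand? The transition state is early in all four members.

Which of the two new bonds has come further? O7-C8 has covered 1% of the way to its product bond order at the transition state of the chloro member, while C9-C4 has covered 22% of the way to its product bond order. The isopropoxy member gives a second case: O7-C8 has covered 1% of the way to its product bond order at the transition state of the isopropoxy member, while C9-C4 has covered 29% of the way to its product bond order. The two members joined through carbon remain. At the transition state of the methyl member, C9-C4 is further along than O7-C8, and C9-C4 is further along than O7-C8 at the transition state of the phenyl member.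

How evenly do the two new bonds change? The measure for this is the synchronicity. The calculation has a synchronicity of 0.05 at the transition state of the chloro member and a synchronicity of 0.12 at the transition state of the phenyl member. Beside these stand a synchronicity of 0.08 at the transition state of the isopropoxy member and a synchronicity of 0.13 at the transition state of the methyl member.

What distances separate the reacting atoms at the transition state? In rising order of the length of O7-C8 at the transition state: the methyl member, 2.69 Å, and the phenyl member, 2.70 Å, about the same; the isopropoxy member, 2.74 Å; the chloro member, 2.80 Å. The other new bond is C9-C4. In rising order of the length of C9-C4 at the transition state: the isopropoxy member, 2.08 Å; the methyl member, 2.14 Å, and the phenyl member, 2.14 Å, about the same; the chloro member, 2.20 Å. Does the C9-C4 distance go along with the barrier here?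

Among the four members, in every pair that differs in both, the lower barrier in electronic energy above the separated molecules at ωB97M-V/def2-TZVP//B3LYP-D3(BJ)/def2-SVP in the gas phase goes with the longer C9-C4 distance at the transition state.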